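The question: for the step `[CH:3]#[N+:7][O-:6].O=C1C=CC(=O)[CH:4]=[C:1]1Cl>>O=C1C=CC(=O)[C@H:4]2[CH:3]=[N:7][O:6][C@@:1]12Cl`, how high is the barrier, and what does the transition state look like?

At first sight the forecaster reasoned that the chlorinated double bond of the ring would be strongly electron-poor, with two carbonyl groups flanking it and the chlorine adding further withdrawal. As drawn, from left to right, this step is a 1,3-dipolar cycloaddition of a nitrile oxide to an alkene. Partner A is `[CH:3]#[N+:7][O-:6]`, which bears C3, O6 and N7, and partner B is `O=C1C=CC(=O)[C:1](Cl)=[CH:4]1`, which bears C1 and C4.

Partner B is a six-membered ring with two carbonyl groups set opposite each other. C1 bears the chlorine and C4 bears a hydrogen, and each of these two carbons is joined to a carbonyl carbon. In partner A, C3 carries a hydrogen and is triple-bonded to N7, which is joined to O6. N7 bears a formal positive charge and O6 a formal negative charge. Two bonds form, C3-C4 and O6-C1. C4-C1 drops to a single bond. The product as drawn holds a new five-membered ring of C3, N7, O6, C1 and C4, fused to the six-membered ring, with a double bond between C3 and N7.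

The forecaster thought that the small dipole and the two carbonyl groups should make the climb easier than a generic case. The forecaster argued that the chlorine and the loss of conjugation in the ring should add a cost. It guessed a barrier from the complex of the two partners by weighing these influences. The forecaster mistook C3 for the nucleophilic end, which in a nitrile oxide is the oxygen, and reasoned that C3 would close in on the less substituted C4. It reasoned that the chlorine and the adjacent carbonyl would keep O6 out at a distance from C1. It guessed a length for each of the two forming bonds from this picture. The forecaster expected an early transition state since additions onto activated alkenes should release energy and should reach the saddle with both new bonds still long.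

The calculation locates a saddle point with a single imaginary frequency of 451i cm-1, and the path has a single stage. The first distance to look at joins the two carbons that meet, and the optimised structure has a C3-C4 distance of 2.09 Å at the transition state. The forecast of 2.20 Å for C3-C4 proved 0.11 Å too long, which counts as a hit. The second distance joins the oxygen of partner A to the carbon that bears the chlorine, and here the structure has an O6-C1 distance of 2.43 Å. The forecast of 2.60 Å for O6-C1 proved 0.17 Å too long. The same two pairs of atoms end with a C3-C4 distance of 1.51 Å at the product end of the path and an O6-C1 distance of 1.42 Å.

The bond orders are of Wiberg's kind, in the IAO basis and the charges are IAO charges, at B3LYP-D3(BJ)/def2-SVP. The two forming bonds stand with a bond order of 0.35 for C3-C4 at the transition state and a bond order of 0.18 for O6-C1. Further bonds on the path carry a bond order of 2.11 for C3-N7, a bond order of 1.47 for C4-C1 and a bond order of 1.45 for N7-O6. C3-C4 has covered 36% of the way to its product bond order, and O6-C1 has covered 18% of the way to its product bond order. On average the two forming bonds stand at 27% of their change in bond order, with a synchronicity of 0.67 at the transition state. The motion across the saddle has its own balance: of the stretching of the two forming bonds in the imaginary mode, C3-C4 makes up 83%. The blind forecast that the transition state would be early holds: the transition state is early.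

Next come the frontier orbitals of the two partners. Partner A has the HOMO of partner A at -7.5 eV at B3LYP-D3(BJ)/def2-SVP and the LUMO of partner A at 0.3 eV at B3LYP-D3(BJ)/def2-SVP. Partner B has the HOMO of partner B at -7.7 eV at B3LYP-D3(BJ)/def2-SVP and the LUMO of partner B at -3.9 eV at B3LYP-D3(BJ)/def2-SVP. The gap from the HOMO of partner A to the LUMO of partner B at B3LYP-D3(BJ)/def2-SVP, 3.6 eV, is smaller than the gap from the HOMO of partner B to the LUMO of partner A at B3LYP-D3(BJ)/def2-SVP, 8.1 eV. Between the partners, partner A has given up 0.05 e of charge at the transition state, and partner B has taken up 0.05 e of charge at the transition state. Atom by atom, the carbon of partner A has -0.18 e on C3 at the reactant end of the path and -0.11 e on C3 at the transition state. Its oxygen has -0.35 e on O6 at the reactant end of the path and -0.28 e on O6 at the transition state. On the ring, the hydrogen-bearing carbon has -0.19 e on C4 at the reactant end of the path and -0.19 e on C4 at the transition state. The chlorine-bearing carbon has -0.02 e on C1 at the reactant end of the path and -0.03 e on C1 at the transition state.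

What remains is the energy of the step. What follows is electronic energy at ωB97M-V/def2-TZVP on geometries from B3LYP-D3(BJ)/def2-SVP in the gas phase, with each barrier counted from the complex of the two partners, wherever nothing else is named. The balance of the whole step is a reaction energy of -36.9 kcal/mol between the minima at the two ends of the path, in electronic energy at ωB97M-V/def2-TZVP//B3LYP-D3(BJ)/def2-SVP in the gas phase. The climb to the saddle comes out as a barrier of 17.3 kcal/mol above the complex of the two partners, in electronic energy at ωB97M-V/def2-TZVP//B3LYP-D3(BJ)/def2-SVP in the gas phase. The blind forecast of 11.0 kcal/mol for the barrier in electronic energy above the complex of the two partners at ωB97M-V/def2-TZVP//B3LYP-D3(BJ)/def2-SVP in the gas phase proved 6.3 kcal/mol too low.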